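`[CH2:4]=[N+:5]=[N-:1].COC[CH:2]=[S:3]`

The one position that varies in this series is the group on C2, and four groups are tried there: methoxymethyl, hydrogen, ethyl and methyl. C2 is the carbon of the carbon-sulfur double bond, and the four molecules that carry it are `COCC=S`, `C=S`, `CCC=S` and `CC=S`. Each of them meets the same partner, `[CH2:4]=[N+:5]=[N-:1]`, a chain of three atoms with C4 at one terminus, N5 in the middle and N1 at the other terminus. Drawn with labels, the methoxymethyl member is `[CH2:4]=[N+:5]=[N-:1].COC[CH:2]=[S:3]>>COC[C@@H:2]1[N:1]=[N:5][CH2:4][S:3]1`. All four members share this set of bond changes. Two bonds form, C4-S3 and N1-C2. C4-N5 drops to a single bond, and S3-C2 drops to a single bond. The reacting atoms form a ring of five atoms at the transition state. The drawn product is a five-membered ring in which C2 stands between S3 and N1, C4 stands between S3 and N5, and N1 and N5 are joined by a double bond.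

The group that varies sits directly on C2, a reacting atom that takes up the new bond to N1. As drawn, the members fall into two sets. The hydrogen member has two hydrogens on C2. In the methoxymethyl, ethyl and methyl members, C2 bears one hydrogen and one carbon substituent, and C2 is a stereocentre in the product. Within that set, the methyl group consists of a single carbon, while the carbon on C2 carries a further carbon in the ethyl member and an oxygen in the methoxymethyl member. How high is the barrier in each member? Which other quantity changes along with it? And how far have the two new bonds come at the transition state?

In what follows, energies are given in electronic energy at ωB97M-V/def2-TZVP//B3LYP-D3(BJ)/def2-SVP in the gas phase, unless something else is named, and a barrier is counted from the separated molecules. Across the four reactions, in rising order of the barrier in electronic energy above the separated molecules at ωB97M-V/def2-TZVP//B3LYP-D3(BJ)/def2-SVP in the gas phase: the hydrogen member, 0.2 kcal/mol; the methoxymethyl member, 2.2 kcal/mol; the methyl member, 3.7 kcal/mol, and the ethyl member, 4.0 kcal/mol, about the same. These four values span a range of 3.8 kcal/mol between the lowest and the highest value of the barrier in electronic energy above the separated molecules at ωB97M-V/def2-TZVP//B3LYP-D3(BJ)/def2-SVP in the gas phase in the series.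

The transition states come next. For the two new bonds, by bond order is meant the Wiberg bond order in the IAO basis, at B3LYP-D3(BJ)/def2-SVP. Where on the path do the four saddle points lie? The transition state is early in all four members. What share of the bond change stands at that point? The two forming bonds have made 28% of their change in bond order on average at the transition state of the methoxymethyl member, and the two forming bonds have made 27% of their change in bond order on average at the transition state of the hydrogen member. The two forming bonds have made 30% of their change in bond order on average at the transition state of the ethyl member, and the two forming bonds have made 30% of their change in bond order on average at the transition state of the methyl member.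

Which of the two new bonds has come further, C4-S3 or N1-C2? C4-S3 has made 30% of its change in bond order at the transition state of the methoxymethyl member, and N1-C2 has made 26% of its change in bond order. C4-S3 and N1-C2 are about equally far along at the transition state of the methoxymethyl member. C4-S3 has made 32% of its change in bond order at the transition state of the ethyl member, and N1-C2 has made 28% of its change in bond order. At the transition state of the ethyl member, C4-S3 and N1-C2 are about equally far along. C4-S3 and N1-C2 are about equally far along at the transition state of the hydrogen member, and at the transition state of the methyl member, C4-S3 and N1-C2 are about equally far along.

How evenly do the two bonds change? The calculation assigns a synchronicity of 0.92 at the transition state of the methoxymethyl member and a synchronicity of 0.93 at the transition state of the hydrogen member. For the remaining two structures it assigns a synchronicity of 0.94 at the transition state of the ethyl member and a synchronicity of 0.94 at the transition state of the methyl member. How long is the forming bond to C2 at this point? The optimised geometries have N1-C2 at 2.28 Å at the transition state of the methoxymethyl member and N1-C2 at 2.29 Å at the transition state of the hydrogen member. The same distance appears as N1-C2 at 2.29 Å at the transition state of the ethyl member and N1-C2 at 2.26 Å at the transition state of the methyl member.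

Now the reaction energies, from the separate molecules to the closed ring. Ring formation with methoxymethyl on C2 comes with a reaction energy for the methoxymethyl member of -40.0 kcal/mol in electronic energy between the separate, relaxed molecules of the two sides at ωB97M-V/def2-TZVP//B3LYP-D3(BJ)/def2-SVP in the gas phase. With hydrogen on C2, the calculation assigns a reaction energy for the hydrogen member of -41.0 kcal/mol in electronic energy between the separate, relaxed molecules of the two sides at ωB97M-V/def2-TZVP//B3LYP-D3(BJ)/def2-SVP in the gas phase. Ethyl on C2 brings a reaction energy for the ethyl member of -38.7 kcal/mol in electronic energy between the separate, relaxed molecules of the two sides at ωB97M-V/def2-TZVP//B3LYP-D3(BJ)/def2-SVP in the gas phase. Methyl on C2 carries a reaction energy for the methyl member of -37.8 kcal/mol in electronic energy between the separate, relaxed molecules of the two sides at ωB97M-V/def2-TZVP//B3LYP-D3(BJ)/def2-SVP in the gas phase. Does the reaction energy go along with the barrier here?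

Among the four members, in every pair that differs in both, the lower barrier in electronic energy above the separated molecules at ωB97M-V/def2-TZVP//B3LYP-D3(BJ)/def2-SVP in the gas phase goes with the lower reaction energy between the separate, relaxed molecules of the two sides; in one further pair the barrier differs though the reaction energy does not.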